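Reading the drawing first: `CC(=O)[C:5]([C:7](C)=[O:1])=[C:10]=[O:4].C[C:9]#[C:6]C>>CC(=O)[c:5]1[c:7](C)[o:1][c:9](C)[c:6](C)[c:10]1=[O:4]`. C5 carries two acetyl groups and the ketene carbon C10 with its oxygen O4. One of those acetyl groups holds the reacting carbonyl, C7 with O1 and a methyl group; the other stays as it is in the product. C9 and C6 are joined by the triple bond, and each carries a methyl group. Two bonds form, O1-C9 and C10-C6. The product has a six-membered ring.

The step drawn here, read from left to right, is a [4+2] cycloaddition of an alpha-oxoketene with an alkyne to a 4H-pyran-4-one.

The forecaster reasoned that the ketene carbon C10 should be strongly electrophilic. It thought the methyl groups on the alkyne should help a little by raising its nucleophilicity. It argued that an alkyne would be a poorer partner than an alkene, with a stiffer pi bond, and that the ketene would have to bend at C10. It expected some further cost from conjugation lost at the other acetyl group.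

For the energy of the whole step, the forecaster reasoned that two pi bonds, one of them in a high-energy ketene, would be traded for two new ring bonds. It expected delocalization in the product ring to add to the gain, and the alkyne should give up its triple bond as well.

Now the barrier, which needs a convention. The level is ωB97M-V/def2-TZVP//B3LYP-D3(BJ)/def2-SVP in the gas phase and the energies are given in electronic energy, unless something else is named; a barrier is counted from the separated molecules. The calculation gives a barrier in electronic energy above the separated molecules at ωB97M-V/def2-TZVP//B3LYP-D3(BJ)/def2-SVP in the gas phase that comes to 19.7 kcal/mol. The blind forecast of 26.0 kcal/mol for the barrier in electronic energy above the separated molecules at ωB97M-V/def2-TZVP//B3LYP-D3(BJ)/def2-SVP in the gas phase came out 6.3 kcal/mol too high.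

The two partners also form a complex, and that minimum is a second starting point. For that start the saddle point sits at a barrier in electronic energy above the complex of the two partners at ωB97M-V/def2-TZVP//B3LYP-D3(BJ)/def2-SVP in the gas phase that comes to 26.3 kcal/mol.

Now the same comparison at the level of the geometries. Counted from the complex of the two partners the barrier in electronic energy at B3LYP-D3(BJ)/def2-SVP in the gas phase is 8.8 kcal/mol higher than counted from the separated molecules. Keep basis-set superposition in mind: with a double-zeta basis, partners that sit close use each other's basis functions, so the complex and the saddle point both come out a few kcal/mol too low relative to the separated molecules.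

Next question: what do other levels do to the climb from the separated molecules? With the saddle point and the minima on both sides kept as optimised at B3LYP-D3(BJ)/def2-SVP, the barrier in electronic energy above the separated molecules in the gas phase comes to 12.5 kcal/mol at B3LYP-D3(BJ)/def2-SVP, 18.3 kcal/mol at B3LYP/6-31G(d), 10.8 kcal/mol at B3LYP-D3(BJ)/6-31G(d), 19.1 kcal/mol at ωB97X-D/6-311+G(d,p) and 19.7 kcal/mol at ωB97M-V/def2-TZVP. Taking these one at a time, set against B3LYP-D3(BJ)/def2-SVP, B3LYP/6-31G(d)//B3LYP-D3(BJ)/def2-SVP raises the barrier, counted from the separated molecules, by 5.8 kcal/mol, both in electronic energy in the gas phase. Next, set against B3LYP-D3(BJ)/def2-SVP, B3LYP-D3(BJ)/6-31G(d)//B3LYP-D3(BJ)/def2-SVP lowers the barrier, counted from the separated molecules, by 1.7 kcal/mol, both in electronic energy in the gas phase. Then, set against B3LYP-D3(BJ)/def2-SVP, ωB97X-D/6-311+G(d,p)//B3LYP-D3(BJ)/def2-SVP raises the barrier, counted from the separated molecules, by 6.6 kcal/mol, both in electronic energy in the gas phase.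

Continuum solvent comes last. Going from the gas phase to a conductor-like polarizable continuum model of acetonitrile at B3LYP-D3(BJ)/def2-SVP, in electronic energy, raises the barrier, counted from the separated molecules, by 1.5 kcal/mol, and going from the gas phase to the SMD (solvation model based on density) continuum model of acetonitrile at B3LYP-D3(BJ)/def2-SVP, in electronic energy, raises the barrier, counted from the separated molecules, by 2.4 kcal/mol. Going from the gas phase to a conductor-like polarizable continuum model of toluene at B3LYP-D3(BJ)/def2-SVP, in electronic energy, moves the barrier, counted from the separated molecules, by 0.9 kcal/mol, which counts as about the same, while going from the gas phase to the SMD (solvation model based on density) continuum model of toluene at B3LYP-D3(BJ)/def2-SVP, in electronic energy, raises the barrier, counted from the separated molecules, by 1.8 kcal/mol.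

Now where the step leads. The path ends with a reaction energy of -47.2 kcal/mol in electronic energy between the minima at the two ends of the path at ωB97M-V/def2-TZVP//B3LYP-D3(BJ)/def2-SVP in the gas phase. The geometries themselves carry a reaction energy of -51.3 kcal/mol in electronic energy between the minima at the two ends of the path at B3LYP-D3(BJ)/def2-SVP in the gas phase. The two sides show a reaction energy of -53.8 kcal/mol in electronic energy between the separate, relaxed molecules of the two sides at ωB97M-V/def2-TZVP//B3LYP-D3(BJ)/def2-SVP in the gas phase. The blind forecast of -46.0 kcal/mol for the reaction energy in electronic energy between the separate, relaxed molecules of the two sides at ωB97M-V/def2-TZVP//B3LYP-D3(BJ)/def2-SVP in the gas phase came out 7.8 kcal/mol too high.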